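The groups at the reacting atoms can be read straight from the drawing of the reaction, `[BH3-:9][NH3+:7].C[C@@H](c1ccccc1F)[CH:4]=[O:5]>>[BH2:9][NH2:7].C[C@@H](c1ccccc1F)[CH2:4][OH:5]`. The step drawn here, read from left to right, is a transfer of two hydrogens from an amine borane to a carbonyl group.

In the amine borane `[BH3-:9][NH3+:7]`, boron B9 and nitrogen N7 are joined to each other and carry nothing but hydrogens, three on each, among them H9 on B9 and H7 on N7. No carbon group stands on either atom. The formal charges are drawn as negative on B9 and positive on N7.

The carbonyl partner `C[C@H]([CH:4]=[O:5])c1ccccc1F` is an aldehyde. Its C4 bears O5 by a double bond, one hydrogen and one carbon, and that carbon is a stereocentre. The stereocentre carries a methyl group, a hydrogen and a benzene ring, and the ring has a fluorine on the carbon adjacent to the point of attachment. None of the bonds at the stereocentre is among those that form or break, and the drawing gives it the same arrangement on both sides.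

Four bonds form or break in the drawn step. H9 moves from boron to carbon: B9-H9 breaks and H9-C4 forms. H7 moves from nitrogen to oxygen: H7-N7 breaks and H7-O5 forms. The hydrogen from boron therefore arrives at the carbonyl carbon and the hydrogen from nitrogen at the carbonyl oxygen, in the same step. C4-O5 drops to a single bond.

Two products stand on the right. In the alcohol `C[C@H]([CH2:4][OH:5])c1ccccc1F`, C4 bears two hydrogens and O5 is a hydroxyl oxygen, while the stereocentre, the methyl group and the fluorinated ring are those of the aldehyde. In `[BH2:9][NH2:7]`, B9 and N7 remain joined, each with two hydrogens, and neither atom carries a formal charge.

The drawing fixes which atoms change partners, and its account stops there. How far each of the four bonds has come at the saddle point is a matter for the calculation, in which the path was followed from that saddle point down to both ends.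

Energies are electronic, at B3LYP-D3(BJ)/def2-SVP in the gas phase, counted from the complex of the two partners; how far a bond has come means the share made of its change in Wiberg bond order between the path's two ends. The barrier comes to 9.1 kcal/mol, the reaction energy to -19.4 kcal/mol. The saddle point has H7-O5 at 1.39 Å (bond order 0.27), H9-C4 at 1.41 Å (bond order 0.40), H7-N7 at 1.14 Å (bond order 0.62) and B9-H9 at 1.35 Å (bond order 0.54). On the mean the four forming and breaking bonds have come 35% of their way at the saddle point; the 235 steps of its class computed alike show a median of 38%, eight of ten between 34% and 40%: this step lies at the lower edge of that span, within a point of its end. Up to a reaction energy of -17.5 kcal/mol, their median, these steps make up the more downhill half, with saddle points at a median of 36%; the other half at 39%: in this class the bonds have come less far at the saddle points of the more downhill steps; this step is of the more downhill half. From class to class: of the 167 classes computed alike, the third whose median reaction energies are the most downhill (-107.9 kcal/mol to -35.0 kcal/mol) has its classes' saddle points at a median of 26%, the middle third 39%, the third at the uphill end (-7.8 kcal/mol to +38.4 kcal/mol) 51%; this step's class, at -17.5 kcal/mol, is of the middle third; for related steps textbooks know this direction, the more downhill the earlier the saddle point, as the Hammond postulate. Eight of ten or more of the steps of this step's class keep within 4 points of its median; allow for as much on a next step of the class; less far the more downhill that next step is.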